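`[N-:2]=[N+:5]=[O:9].COC[CH:3]=[C:6](C)C>>COC[C@@H:3]1[O:9][N:5]=[N:2][C:6]1(C)C`

`[N-:2]=[N+:5]=[O:9].C[C:6](C)=[CH:3]C(=O)C(F)(F)F>>C[C:6]1(C)[N:2]=[N:5][O:9][C@H:3]1C(=O)C(F)(F)F`

Read from left to right, both reactions drawn here are of one class: each is a 1,3-dipolar cycloaddition of nitrous oxide to an alkene.

Nitrous oxide is the same molecule in both reactions: a chain of three atoms, N2, N5 and O9, with N5 in the middle, drawn with a positive charge on N5 and a negative charge on N2. The alkene keeps the same core as well: a carbon-carbon double bond, C3-C6, with two methyl groups on C6 and one hydrogen on C3. In both reactions the oxygen end of nitrous oxide bonds to C3 and the nitrogen end bonds to C6: O9-C3 forms and N2-C6 forms, so two new bonds close a ring. C3-C6 drops to a single bond, and O9-N5 drops to a single bond. N2-N5 is drawn double on both sides.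

The one thing changed is the group on C3. In the methoxymethyl member, C3 is bonded to a methylene carbon, and that carbon bears a methoxy group. In the trifluoroacetyl member, C3 is bonded to a ketone carbonyl carbon, and that carbon bears a trifluoromethyl group. Either way, the group stands directly on C3, an atom that gains a bond. Each product is a five-membered ring of C3, O9, N5, N2 and C6, with the two methyl groups on C6 and the varied group on C3.

Gaps of 1.0 kcal/mol or less are left uncalled; every barrier below is computed at B3LYP-D3(BJ)/def2-SVP in the gas phase; the zero of both barriers is the separated molecules; each structure is optimised at B3LYP-D3(BJ)/def2-SVP, and the harmonic frequencies are computed on it at the same level; for the free energies every molecule counts as an ideal gas at 1 atm and 298.15 K; at the saddle point the two molecules move as one: of two molecules' translation and rotation only one molecule's is left, and the free energy counts that loss where the electronic energy does not.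

In electronic energy the barrier is 23.5 kcal/mol for the methoxymethyl member and 28.4 kcal/mol for the trifluoroacetyl member: the two lie 4.9 kcal/mol apart, and the methoxymethyl member has the lower barrier.

In free energy one finds a barrier of 36.1 kcal/mol for the methoxymethyl member and of 41.2 kcal/mol for the trifluoroacetyl member; the gap is 5.1 kcal/mol, and the lower barrier is the methoxymethyl member's.

Going from electronic energy to free energy, the barrier of the methoxymethyl member moves by +12.6 kcal/mol, that of the trifluoroacetyl member by +12.8 kcal/mol; with its sign, as the trifluoroacetyl member's barrier less the methoxymethyl member's, the gap reads +4.9 kcal/mol and then +5.1 kcal/mol: a move of 0.2 kcal/mol.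

Over 214 counted pairs, made of 201 reactions of this class, 12.1 kcal/mol is the median size of a barrier's move and 0.3 kcal/mol that of a gap's; eight of ten gaps move by 0.7 kcal/mol or less; the order that is called in electronic energy, in 120 pairs, stands in free energy in 103, is turned round in none and is too close to call in 17; this pair is among those counted.

When a further pair of the class is taken up, the estimate of the gap in free energy is the gap in electronic energy, to within 0.7 kcal/mol in eight cases of ten; a single barrier is another matter: its median move, 12.1 kcal/mol, is at least twice the gap's, 0.3 kcal/mol; what is counted is what the change of the kind of energy does to a pair's gap, not the error of the harmonic treatment.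

With 0.2 kcal/mol, the move of this pair's gap lies within the allowance of 0.7 kcal/mol; the methoxymethyl member has the lower barrier in electronic energy and in free energy alike: the order holds.

How often such an estimate holds was counted on some computed cases of the class; for further cases it may hold less often.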